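`O[CH:5]=[O:8].C[C:1](O)=[C:4](C)C`

Look at four atoms, C1, C4, O8 and C5: at the saddle point of this step they form a ring of four, and every bond that changes lies in that ring. The reaction as drawn is `O[CH:5]=[O:8].C[C:1](O)=[C:4](C)C>>C[C@@:1]1(O)[C@H:5](O)[O:8][C:4]1(C)C`. In this step a carbon-carbon bond forms, a carbon-oxygen bond forms, a carbon-carbon double bond becomes a single bond and a carbon-oxygen double bond becomes a single bond; the steps of its class, steps that start from two molecules, taken from a public data set and computed anew, all share this pattern of bonds between the same elements. For the class it counts which bonds change and which of them share an atom, nothing else in the molecules; no member has more than 10 non-hydrogen atoms.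

What are the two molecules? One is formic acid: C5 carries one hydrogen and a hydroxyl group, and its double bond runs to O8. The other is an enol: C1 carries a methyl group and a hydroxyl group, and C4 carries two methyl groups. Which atoms are joined? The acid's carbon C5 bonds to the hydroxyl-bearing carbon C1 of the enol, so C1-C5 forms. The acid's oxygen O8 bonds to the dimethyl carbon C4, so C4-O8 forms. And the double bonds? C1-C4 drops to a single bond, and C5-O8 drops to a single bond. What is new in the product? An oxetane, a four-membered ring of three carbons and one oxygen. C1 now bears three carbons and a hydroxyl group, C4 bears three carbons and O8, C5 bears C1, O8, a hydroxyl group and a hydrogen, and O8 links C4 and C5.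

In this class two molecules meet at the saddle point; its barriers here are measured from the separated molecules, at B3LYP-D3(BJ)/def2-SVP, gas phase, on that level's own geometries and harmonic frequencies. The zero-point energy is the vibrational energy left at absolute zero; the saddle point's share less the starting point's is added to the electronic barrier. +0.6 kcal/mol: that is the correction of this step, whose barrier is 47.6 kcal/mol in electronic energy and 48.2 kcal/mol with zero-point energy. Four in five of 181 counted steps of the class show a correction from +0.1 kcal/mol to +2.0 kcal/mol, median +1.0 kcal/mol; this step's correction lies inside that range. A margin of 1.0 kcal/mol around the electronic barrier plus 1.0 kcal/mol took in at least four in five of these steps: keep it for a further step. On this step the rule predicts 48.6 kcal/mol, the calculation finds 48.2 kcal/mol, 0.4 kcal/mol away, inside the margin.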